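Two bonds have to break in `CC(C)(C)[C@@:3]1(C)[CH:5]=[CH:1][CH2:6][S:9]1(=O)=O>>CC(C)(C)/[C:3](C)=[CH:5]\[CH:1]=[CH2:6].O=[S:9]=O`, C3-S9 and C6-S9, and none has to form.

As drawn, from left to right, this step is a cheletropic loss of sulfur dioxide from a 3-sulfolene to a diene.

The reactant is a five-membered ring of C3, C5, C1, C6 and S9. S9 is the sulfur of a cyclic sulfone: it bears two oxo oxygens and is bonded to the ring carbons C3 and C6. C3 carries no hydrogen. Its four neighbours are S9, C5, a methyl group and a tert-butyl group, and it is a stereocentre as drawn. The other carbon on sulfur, C6, is a methylene group with two hydrogens and with C1 as its one carbon neighbour. C5 and C1 form the ring's double bond, and each of them bears one hydrogen. The two carbons attached to sulfur thus differ as drawn: one bears two alkyl groups and no hydrogen, the other two hydrogens and no alkyl group.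

Cleavage of the two bonds to S9 releases this atom with its two oxygens as sulfur dioxide, a separate molecule. In the remaining four-carbon chain, C5-C1 drops to a single bond, while C3-C5 rises to a double bond and C1-C6 rises to a double bond. The new diene ends in a methylene group at C6 and, at C3, in a carbon that keeps its methyl and tert-butyl groups; C3 has ceased to be a stereocentre. As drawn, the C3-C5 double bond has the tert-butyl group on the same side as C1 and the methyl group on the side of the hydrogen on C5.

Electronic energies in the gas phase, barriers from the reactant at its lowest located minimum; both levels on geometries from B3LYP-D3(BJ)/def2-SVP. 26.6 kcal/mol at B3LYP-D3(BJ)/def2-SVP, 30.1 kcal/mol at B3LYP-D3(BJ)/def2-TZVP: this step's barrier moves by +3.5 kcal/mol between the two. Among the 477 steps of its class computed alike the median move is +5.2 kcal/mol; between +3.7 kcal/mol and +6.3 kcal/mol lie eight of ten: this step lies under the lower end of that span. In eight of ten or more of these steps the class's median, added to the barrier at B3LYP-D3(BJ)/def2-SVP, gave the barrier at B3LYP-D3(BJ)/def2-TZVP to within 1.5 kcal/mol: on a next step of the class computed alike allow for that much. Held against this step: the sum, 31.8 kcal/mol, lies 1.7 kcal/mol from the barrier at B3LYP-D3(BJ)/def2-TZVP, 30.1 kcal/mol: outside the allowance. With the geometries unchanged, a better level, ωB97M-V/def2-TZVP, gives this step a barrier of 41.4 kcal/mol.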